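`C/[N:7]=[N+:5](\C)[N-:2]C(=O)C(F)(F)F.N#CC[CH:4]=[CH2:9]>>C[N:7]1[N:5](C)[N:2](C(=O)C(F)(F)F)[CH2:9][C@H:4]1CC#N`

`C/[N:7]=[N+:5](\C)[N-:2]C(=O)C(F)(F)F.C[CH:4]=[CH2:9]>>C[N:7]1[N:5](C)[N:2](C(=O)C(F)(F)F)[CH2:9][C@H:4]1C`

The pair shown is made of two reactions of a single class: from left to right as drawn, a 1,3-dipolar cycloaddition of an azimine to an alkene each time.

The single change between the two structures is the group on C4: cyanomethyl in the cyanomethyl member, methyl in the methyl member. The left-hand side of each reaction holds two separate molecules. One is the azimine, an open chain of three nitrogen atoms: N7 carries a methyl group and is double-bonded to N5, N5 carries a second methyl group and a formal positive charge, and N2 carries a trifluoroacetyl group and a formal negative charge. The other is a terminal alkene, with C4 double-bonded to the methylene end C9. The right-hand side of each reaction holds one molecule, a saturated five-membered ring of the atoms N7, N5, N2, C9 and C4, with no formal charges. Two bonds form in each reaction: N7-C4 and N2-C9. N7-N5 drops to a single bond, and C4-C9 drops to a single bond. The changed group sits directly on C4, an atom whose bonds change, on both sides of each reaction: on the left-hand side on an alkene carbon, on the right-hand side on a ring carbon bonded to N7 and C9. In the cyanomethyl member a methylene carbon is the atom attached to C4, and the cyano group is bonded to that methylene carbon.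

Two reaction energies within 1.0 kcal/mol of each other are too close to call; otherwise the more negative one is named as the lower; neither the level nor the medium changes: each number is a reaction energy at B3LYP-D3(BJ)/def2-SVP in the gas phase; for both members the reaction energy is taken between the separate, relaxed molecules of the two sides, right-hand side less left-hand side; reactants and products keep the structures optimised at B3LYP-D3(BJ)/def2-SVP, where their harmonic frequencies are computed as well; in the free energies the temperature is 298.15 K and each molecule is an ideal gas at 1 atm; where two molecules become one, the free motion of two is traded for vibration in one, and the entropy so lost puts the reaction energy in free energy above the electronic one. In electronic energy the reaction energy of the cyanomethyl member is -46.9 kcal/mol and that of the methyl member -44.8 kcal/mol: a difference of 2.1 kcal/mol, and the cyanomethyl member lies lower. The reaction energies in free energy are -26.8 kcal/mol (the cyanomethyl member) and -25.5 kcal/mol (the methyl member); the cyanomethyl member's reaction energy is the lower of the two, by 1.3 kcal/mol. The difference, the methyl member's reaction energy less the cyanomethyl member's, is itself a reaction energy: that of a formal exchange, the methyl member's reaction run forwards and the cyanomethyl member's run backwards. As the kind of energy changes, the cyanomethyl member's reaction energy shifts by +20.1 kcal/mol, the methyl member's by +19.3 kcal/mol; with its sign, the difference is +2.1 kcal/mol before and +1.3 kcal/mol after the change, 0.8 kcal/mol apart. For 289 pairs from 214 reactions of the class, 0.6 kcal/mol is the median size of a difference's change, 19.2 kcal/mol that of a reaction energy's shift; in eight pairs out of ten the change is 1.0 kcal/mol or less; for the 224 pairs that can be ranked in electronic energy, the ranking in free energy is the same in 208, reversed in none and too close to call in 16; this pair is part of that count. Given a further pair from this class, no correction is applied: the difference in electronic energy is taken over in free energy, and eight times out of ten that misses by 1.0 kcal/mol or less; in 208 of the 224 ranked pairs the lower member stays the same; one reaction energy alone shifts by 19.2 kcal/mol in the median, at least double the 0.6 kcal/mol of a difference; agreement between the two settings is counted; the accuracy of the harmonic treatment is a separate matter. Held against that rule, this pair's difference changes by 0.8 kcal/mol, within the rule's 1.0 kcal/mol; and the cyanomethyl member keeps the lower reaction energy from electronic energy to free energy.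

How often such an estimate holds was counted on some computed cases of the class; for further cases it may hold less often.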